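I look at what sits on the reacting atoms in `[CH2:5]=[O+:2][O-:9].CN(C)C(=O)[CH:8]=[CH2:4]>>CN(C)C(=O)[C@@H:8]1[CH2:5][O:2][O:9][CH2:4]1`. I start with the first structure, `[CH2:5]=[O+:2][O-:9]`. C5 is a methylene end. It is double-bonded to O2, the middle atom, which carries the formal plus charge. O2 is bonded to O9, the terminal atom, which carries the formal minus charge. Now the second structure, `[CH2:4]=[CH:8]C(=O)N(C)C`. C8 and C4 are the two carbons of the double bond. C4 is a methylene end. C8 carries one hydrogen and the dimethylamide group, whose carbonyl carbon is bonded straight to C8. So the two alkene carbons differ: one bears a substituent, the other bears none.

Next I match the ends. C5 ends up bonded to C8. O9 ends up bonded to C4. Two bonds form: C5-C8 and O9-C4. C5-O2 drops to a single bond. C8-C4 drops to a single bond. The drawn product is `CN(C)C(=O)[CH:8]1[CH2:5][O:2][O:9][CH2:4]1`. It has a five-membered ring and carries no formal charges. Its ring runs C8, C5, O2, O9, C4, and the dimethylamide group stays on C8.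

As drawn, from left to right, this step is a 1,3-dipolar cycloaddition of a carbonyl oxide to an alkene.

The transition state in this calculation is endo, with the amide carbonyl group s-trans to the reacting C8-C4 double bond. Endo here means that the dimethylcarbamoyl group points to the side of the dipole's middle atom.

I fix my terms now. The level is B3LYP-D3(BJ)/def2-SVP in the gas phase and the energies are given in electronic energy, unless something else is named; a barrier is counted from the complex of the two partners. By bond order is meant the Wiberg bond order in the IAO basis, by charge the IAO charge.

I look at the atoms C5, C8, O9 and C4. At 26% of the stretch of the path in which the bonds change the electronic energy at B3LYP-D3(BJ)/def2-SVP in the gas phase is 2.1 kcal/mol above the complex of the two partners, with C5-C8 at 2.46 Å (bond order 0.18), O9-C4 at 2.33 Å (0.20).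

Where does the transition state lie? The transition state comes at 31% of the stretch of the path in which the bonds change.

How high is that point above the complex? The calculation finds a barrier in electronic energy above the complex of the two partners at B3LYP-D3(BJ)/def2-SVP in the gas phase that comes to 2.2 kcal/mol. Beside it stands a barrier in electronic energy above the complex of the two partners at ωB97M-V/def2-TZVP//B3LYP-D3(BJ)/def2-SVP in the gas phase that comes to 3.9 kcal/mol.

How far have the two forming bonds come at the transition state? The two forming bonds have made 21% of their change in bond order at the transition state, on average: by that measure (under 40% early, over 60% late) it is early; where it lies on the way, in per cent of the stretch, is another measure.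

The path has a single stage.

I return to the atoms C5, C8, O9 and C4. At 98% of the stretch of the path in which the bonds change the electronic energy at B3LYP-D3(BJ)/def2-SVP in the gas phase is 45.1 kcal/mol below the complex of the two partners, with C5-C8 at 1.62 Å (bond order 0.94), O9-C4 at 1.54 Å (0.91). At 98% of that stretch the path is not yet at its end: the energy there lies 13.4 kcal/mol above the minimum at the product end of the path. The step has a reaction energy in electronic energy between the minima at the two ends of the path at B3LYP-D3(BJ)/def2-SVP in the gas phase that comes to -58.5 kcal/mol.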